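`[H]/N=[C:2](/C)[CH:1]=C.N[NH:3]N`

What bonds change in this step, how far and which way is its barrier corrected between two kinds of energy, and what margin belongs on a further step of its class? The ring of four atoms at the saddle point, C1, C2, N3 and H3, belongs to the reaction `[H]/N=[C:2](/C)[CH:1]=C.N[NH:3]N>>[H]/N=[C:2](/C)[N:3](N)N.C=[CH2:1]`. The class of this step gathers steps that start from two molecules, drawn from a public data set and recomputed at one level, in each of which, as here, a carbon-hydrogen bond forms, a carbon-nitrogen bond forms, a carbon-carbon bond breaks and a hydrogen-nitrogen bond breaks. In the steps of one class the same bonds change and the same ones share an atom; the members have at most 10 non-hydrogen atoms. One reactant, `[H]/N=[C:2](/C)[CH:1]=C`, is an imine. Its C2 carries a methyl group, a double bond to an imine nitrogen that bears one hydrogen, and a single bond to C1. C1 is the inner carbon of a vinyl group: it bears one hydrogen and a double bond to a terminal methylene carbon. The other reactant, `N[NH:3]N`, is triazane, a chain of three nitrogen atoms. N3 is the central atom of that chain: it bears H3 and two amino groups, each a terminal nitrogen with two hydrogens. C2-C1 breaks and N3-H3 breaks. C2-N3 forms and C1-H3 forms. In `[H]/N=[C:2](/C)[N:3](N)N`, C2 bears N3 in the place of the vinyl group, and N3 bears the two amino groups. In `C=[CH2:1]`, ethene, C1 bears the former H3 beside its own hydrogen. Both barriers count from the separated molecules, at B3LYP-D3(BJ)/def2-SVP, with geometries and harmonic frequencies of that level, as ideal gases at 298.15 K and 1 atm each; in this class two molecules meet at the saddle point. From electronic to Gibbs free energy a barrier adds three changes: zero-point energy, thermal enthalpy, and entropy times minus the temperature. In free energy the barrier of this step reads 77.2 kcal/mol, in electronic energy 67.3 kcal/mol: they differ by the correction, +9.9 kcal/mol. Two molecules become one unit at the saddle point, so free motion turns into vibration: the entropy term alone comes to +12.5 kcal/mol. In the 88 steps counted for this class the median correction is +9.7 kcal/mol, four in five from +8.3 kcal/mol to +11.2 kcal/mol; this step's correction lies inside that range. To estimate a further step of this class, add 9.7 kcal/mol to its electronic barrier and expect to be within 1.5 kcal/mol, as for at least four in five counted steps. On this step the rule predicts 77.0 kcal/mol, the calculation finds 77.2 kcal/mol, 0.2 kcal/mol away, inside the margin. With the geometries unchanged, a better level, ωB97M-V/def2-TZVP, gives this step an electronic barrier of 74.6 kcal/mol.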